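The forecaster had the drawing of the molecule, the bonds that change, the level of theory and the medium, and it had no number from the calculation. How stretched each bond would be at the transition state, and how high that point would lie, could only be reasoned toward from the structures.

The step as drawn is `N#C[C:6]1=[C:5](C(F)(F)F)[C@H:1]2O[C@@H:4]1[CH:3]=[CH:2]2>>N#C[C:6]#[C:5]C(F)(F)F.o1[cH:1][cH:2][cH:3][cH:4]1`. The step drawn here, read from left to right, is a retro-Diels-Alder loss of an alkyne from a 7-oxanorbornadiene to a furan.

Look at the drawing as you would at the bench. On the left, the oxygen bridges C1 and C4, C2 and C3 share a double bond, and another double bond joins C5 and C6. C5 carries the trifluoromethyl group and C6 carries the cyano group, and both groups stay on their carbons through the step. C1-C5 and C4-C6 break. On the right, C1-C2 and C3-C4 rise to double bonds, C2-C3 drops to a single bond, and C6-C5 rises to a triple bond. The oxygen keeps its bonds to C1 and C4 and ends up in the furan ring.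

The forecaster reasoned that gaining the furan ring would roughly pay for the loss of two carbon-carbon single bonds. The forecaster concluded that the two sides would lie close in energy, and that the transition state would therefore be central. The forecaster argued that the cyano group should hold negative charge on C6 better than the trifluoromethyl group would on C5. The forecaster inferred that C4-C6 should be the more advanced and longer bond, and that C1-C5 should stay somewhat shorter. The forecaster judged that two strong acceptors on the alkyne should ease the climb through the cyclic transition state. The forecaster guessed a figure for the barrier and a length for each of the two breaking bonds.

Now to the computed structures, and first to the two bonds that must go. The optimised reactant has a C1-C5 distance of 1.55 Å at the reactant end of the path and a C4-C6 distance of 1.57 Å. What happens to them on the way over the top? Next comes a C1-C5 distance of 1.92 Å at the transition state. The forecast of 2.15 Å for C1-C5 is 0.23 Å longer than the calculated value. The partner bond stands at a C4-C6 distance of 2.49 Å. The forecast of 2.27 Å for C4-C6 is 0.22 Å shorter than the calculated value.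

Distances are one view of the molecule, and the bonding itself is another. The charges are IAO charges and the bond orders are of Wiberg's kind, in the IAO basis, at B3LYP-D3(BJ)/def2-SVP. The two breaking bonds come to a C1-C5 bond order of 0.50 at the transition state and a C4-C6 bond order of 0.24. C1-C5 stands at 48% of its change in bond order, and C4-C6 stands at 75% of its change in bond order. On average the two breaking bonds stand at 61% of their change in bond order. The pair shows a synchronicity of 0.78 at the transition state. Around the ring that turns into furan, the calculation has a C1-C2 bond order of 1.24 at the transition state, a C3-C4 bond order of 1.36 and a C2-C3 bond order of 1.53. The alkyne part stands at a C6-C5 bond order of 2.20. The blind forecast that the transition state would be central does not hold: the transition state is late. The path runs in one stage. As for the sequence, along the path C1-C5 lags behind C4-C6.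

That leaves the energy, the number a chemist planning this step would ask for. What follows is electronic energy at B3LYP-D3(BJ)/def2-TZVP on geometries from B3LYP-D3(BJ)/def2-SVP in the gas phase wherever nothing else is named, with each barrier counted from the reactant at its lowest located minimum. For the step from end to end there is a reaction energy in electronic energy between the separate, relaxed molecules of the two sides at B3LYP-D3(BJ)/def2-TZVP//B3LYP-D3(BJ)/def2-SVP in the gas phase that comes to 16.2 kcal/mol. At this level, the separate products lie further above the reactant than the forecaster expected in calling the two sides close in energy. The climb to the top appears in the calculation as a barrier in electronic energy above the reactant at its lowest located minimum at B3LYP-D3(BJ)/def2-TZVP//B3LYP-D3(BJ)/def2-SVP in the gas phase that comes to 28.7 kcal/mol. The blind forecast of 26.0 kcal/mol for the barrier in electronic energy above the reactant at its lowest located minimum at B3LYP-D3(BJ)/def2-TZVP//B3LYP-D3(BJ)/def2-SVP in the gas phase lies 2.7 kcal/mol under the calculated value. On the same geometries the more reliable ωB97M-V/def2-TZVP gives this step a barrier of 38.7 kcal/mol and a reaction energy of +24.7 kcal/mol.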